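Notes to self on the cyano diene plus nitroethene fork. Start from what is drawn. The diene `N#C[C:6]([CH:2]=[CH2:7])=[CH2:9]` carries its cyano group on the inner carbon C6. Its two methylene ends are C9, bonded directly to C6, and C7, which sits beyond C2. The dienophile `O=[N+]([O-])[CH:8]=[CH2:3]` has the nitro group on C8, and C3 is a plain methylene end. In every path the reacting atoms form a ring of six atoms at the transition state, and the product is a cyclohexene with a C2-C6 double bond.

The fork is in which end meets which. In the para paths C7-C8 forms and C9-C3 forms, giving `N#C[C:6]1=[CH:2][CH2:7][C@H:8]([N+](=O)[O-])[CH2:3][CH2:9]1` by the exo route and `N#C[C:6]1=[CH:2][CH2:7][C@@H:8]([N+](=O)[O-])[CH2:3][CH2:9]1` by the endo route. These drawings are mirror images, and each route gives both enantiomers. In the meta paths C7-C3 forms and C9-C8 forms, giving `N#CC1=CCC[C@H]([N+](=O)[O-])C1` by both the endo and the exo route. That makes four paths: exo para, endo meta, exo meta, endo para.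

The forecaster reasoned that an endo nitro group would gain a stabilising contact with the diene, and it thought the exo arrangement would gain nothing. The forecaster argued that C7 should be the stronger nucleophilic end of the diene and should pair with the nitro-bearing C8, which would put para below meta, but here it mistook C8 for the electrophilic end, which in nitroethene is C3. It judged that the endo effect would outweigh the regiochemical one, so the expected sequence was endo para, endo meta, exo para, exo meta.

Conventions before any number: the level is ωB97M-V/def2-TZVP//B3LYP-D3(BJ)/def2-SVP in the gas phase and the energies are given in electronic energy, unless something else is named; a barrier is counted from the separated molecules. On the ranking, the blind forecast that the barriers would rise in the order the endo para path, the endo meta path, the exo para path and the exo meta path stays open: the calculation does not settle it: in rising order of the barrier in electronic energy above the separated molecules at ωB97M-V/def2-TZVP//B3LYP-D3(BJ)/def2-SVP in the gas phase: the exo para path, 15.9 kcal/mol, and the exo meta path, 16.0 kcal/mol, and the endo para path, 16.1 kcal/mol, and the endo meta path, 16.7 kcal/mol, about the same.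

Taking the exo para path as the reference, the barrier in electronic energy above the separated molecules at ωB97M-V/def2-TZVP//B3LYP-D3(BJ)/def2-SVP in the gas phase of the exo para path and that of the exo meta path lie 0.1 kcal/mol apart, which counts as about the same. Against the endo meta path, the barrier in electronic energy above the separated molecules at ωB97M-V/def2-TZVP//B3LYP-D3(BJ)/def2-SVP in the gas phase of the exo para path and that of the endo meta path lie 0.8 kcal/mol apart, which counts as about the same. For the verdict on the fork, the exo para path and the exo meta path lie too close to name a winner.

Now what the transition states look like. For the definitions, charges are IAO charges and bond orders are Wiberg bond orders in the IAO basis, at B3LYP-D3(BJ)/def2-SVP. As to position along the path, the transition state is early in all four paths. For the exo para path, on average the two forming bonds stand at 32% of their change in bond order at the transition state of the exo para path, and at the transition state of the exo para path, C9-C3 is further along than C7-C8. For the endo meta path, on average the two forming bonds stand at 31% of their change in bond order at the transition state of the endo meta path. In the endo para case, C9-C3 is further along than C7-C8 at the transition state of the endo para path. How evenly do the two new bonds develop in each path? The four compare as follows, in rising order of the synchronicity at the transition state: the exo para path, 0.70, and the endo para path, 0.72, about the same; the exo meta path, 0.85, and the endo meta path, 0.86, about the same.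

Charges on the nitro-bearing carbon, member by member: the calculation finds -0.11 e on C8 at the transition state of the exo para path, and for the meta partner -0.11 e on C8 at the transition state of the exo meta path.

Product side to finish, in rising order of the reaction energy in electronic energy between the separate, relaxed molecules of the two sides at ωB97M-V/def2-TZVP//B3LYP-D3(BJ)/def2-SVP in the gas phase: the endo para path, -51.5 kcal/mol, and the exo para path, -51.5 kcal/mol, and the endo meta path, -51.4 kcal/mol, and the exo meta path, -51.4 kcal/mol, about the same.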